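Start at the reactant end of the path, with the tetrazole still whole and every ring bond in place. The step as drawn is `C[c:8]1[n:6][n:7][n:9](-c2ccccc2[N+](=O)[O-])[n:2]1>>C[C:8]#[N+:2][N-:9]c1ccccc1[N+](=O)[O-].[N:6]#[N:7]`. As drawn, from left to right, this step is a loss of dinitrogen from a 2,5-disubstituted tetrazole to a nitrile imine.

The reactant has a five-membered ring made of one carbon and four nitrogens. C8 is the ring carbon, and it carries a methyl group. Going round the ring from C8, the atoms run N6, N7, N9, N2 and back to C8. N9 carries a benzene ring, and that benzene ring has a nitro group on the carbon next to the point of attachment.

Now the right side. N6 and N7 stand apart as a molecule of dinitrogen, joined to each other by a triple bond. The other product is an open chain: the methyl group on C8, C8 tied to N2 by a triple bond, N2 joined to N9, and N9 still on the benzene ring. As drawn, N2 carries a plus charge and N9 a minus charge. The methyl group and the nitro group appear unchanged on both sides. To get from left to right, two ring bonds must break: C8-N6 and N9-N7. Those two are what I want to follow.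

For the energies, the level is B3LYP-D3(BJ)/def2-SVP in the gas phase and the energies are given in electronic energy, unless something else is named; a barrier is counted from the minimum at the reactant end of the path. For the bonds, by bond order is meant the Wiberg bond order in the IAO basis.

The two bonds to watch are C8-N6 and N9-N7. In the calculation, 2% into the stretch of the path in which the bonds change, the electronic energy at B3LYP-D3(BJ)/def2-SVP in the gas phase stands at 8.6 kcal/mol above the minimum at the reactant end of the path; C8-N6 is 1.38 Å long (bond order 1.27), N9-N7 is 1.43 Å long (1.14).

Do these two bonds go at the same moment, or one behind the other? Along the path N9-N7 changes before C8-N6. N9-N7 is half changed at 32% of the stretch of the path in which the bonds change, and C8-N6 is half changed at 57% of that stretch. Along the path the bonds change in one stage.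

Where on this path does the transition state lie? The transition state comes at 62% of the stretch of the path in which the bonds change. The two breaking bonds have made 68% of their change in bond order at the transition state, on average: by that measure (under 40% early, over 60% late) it is late; where it lies on the way, in per cent of the stretch, is another measure.

How high is the climb to that transition state? The calculation gives a barrier of 33.7 kcal/mol in electronic energy above the minimum at the reactant end of the path at B3LYP-D3(BJ)/def2-SVP in the gas phase. Right beside it stands a barrier of 42.1 kcal/mol in electronic energy above the minimum at the reactant end of the path at ωB97M-V/def2-TZVP//B3LYP-D3(BJ)/def2-SVP in the gas phase.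

Back to C8-N6 and N9-N7, the two bonds that break. Then 99% into the stretch of the path in which the bonds change, the electronic energy at B3LYP-D3(BJ)/def2-SVP in the gas phase stands at 20.4 kcal/mol above the minimum at the reactant end of the path; C8-N6 is 2.38 Å long (bond order 0.07), N9-N7 is 2.48 Å long (0.07).

The point at 99% of that stretch is not the path's end: its energy stands 10.3 kcal/mol above the minimum at the product end of the path. The step has a reaction energy in electronic energy between the minima at the two ends of the path at B3LYP-D3(BJ)/def2-SVP in the gas phase that comes to 10.1 kcal/mol.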